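Question: which bonds change in this step, and what margin does its barrier call for on a further step of its class? The ring of atoms in which the bonds change, in the step `N[C:2](O)=[O:7].N/[CH:5]=[CH:3]\N>>N[C:2]1(O)[O:7][CH:5](N)[CH:3]1N`, holds four reacting atoms at the saddle point: C2, O7, C5 and C3. The class of this step gathers steps that start from two molecules, drawn from a public data set and recomputed at one level, in each of which, as here, a carbon-carbon bond forms, a carbon-oxygen bond forms, a carbon-carbon double bond becomes a single bond and a carbon-oxygen double bond becomes a single bond. For the class it counts which bonds change and which of them share an atom, nothing else in the molecules; no member has more than 10 non-hydrogen atoms.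

One reactant is carbamic acid, `N[C:2](=[O:7])O`. Its carbon C2 bears an amino group and a hydroxyl group and is double-bonded to O7, which carries nothing else. The other reactant is a diaminoethene, `N/[CH:5]=[CH:3]\N`, drawn with both amino groups cis across the double bond between C3 and C5. Each of these two carbons bears one amino group and one hydrogen, and the two ends of the molecule are alike as drawn. Both reactants are neutral, and no atom in them carries a formal charge. Between the molecules, C2-C3 forms and O7-C5 forms. Within them, C3-C5 drops to a single bond and C2-O7 drops to a single bond. The product `N[CH:5]1[O:7][C:2](N)(O)[CH:3]1N` holds a new ring of four atoms, three carbons and one oxygen. C2 now bears the ring oxygen O7, an amino group and a hydroxyl group; C5 bears O7, an amino group and a hydrogen; C3, bonded to both ring carbons, bears an amino group and a hydrogen.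

The two barriers are taken from the separated molecules; one level serves throughout, B3LYP-D3(BJ)/def2-SVP, for geometries and harmonic frequencies too; free energies are for ideal gases at 1 atm each, 298.15 K; in this class two molecules meet at the saddle point. The Gibbs free energy of activation is the electronic barrier plus the changes in zero-point energy and thermal enthalpy, plus the entropy term, which is minus the temperature times the change in entropy. This step's barrier goes from 36.7 kcal/mol in electronic energy to 52.3 kcal/mol in free energy: by +15.6 kcal/mol. Taken alone the entropy term amounts to +15.4 kcal/mol; joining two freely moving molecules into one unit at the saddle point trades translation and rotation for vibration. Four in five of 181 counted steps of the class show a correction from +12.1 kcal/mol to +15.3 kcal/mol, median +13.7 kcal/mol; this step's correction lies over that range. An estimate for a further step of the class: its electronic barrier and 13.7 kcal/mol on top, give or take 1.6 kcal/mol; at least four counted steps in five bear that out. For this step the sum is 50.4 kcal/mol, the computed barrier 52.3 kcal/mol: a gap of 1.9 kcal/mol, outside the margin.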